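`CC(C)/[CH:7]=[S+:6]/[O-:2].C1CC1[CH:9]=[CH2:8]>>CC(C)[C@@H:7]1[S:6][O:2][C@H:9](C2CC2)[CH2:8]1`

`CC(C)/[CH:7]=[S+:6]/[O-:2].Brc1ccc([CH:9]=[CH2:8])cc1>>CC(C)[C@H:7]1[S:6][O:2][C@@H:9](c2ccc(Br)cc2)[CH2:8]1`

The pair shown is made of two reactions of a single class: from left to right as drawn, a 1,3-dipolar cycloaddition of a sulfine (a thiocarbonyl oxide) to an alkene each time.

One swap separates the two drawings: the group on C9 is a cyclopropyl ring in the cyclopropyl member and a 4-bromophenyl ring in the 4-bromophenyl member. Left-hand side, both members: the same sulfine, with an isopropyl group on C7, C7 double-bonded to S6, and S6 joined to O2, a formal plus on S6 and a formal minus on O2. Its partner is a terminal alkene, with C8 as the bare methylene end and C9 as the carbon bearing the group. Right-hand side, both members: one saturated five-membered ring, its atoms in order C7, S6, O2, C9, C8, with no formal charges left. Two new bonds close that ring: C7-C8 forms and O2-C9 forms. C7-S6 drops to a single bond, and C8-C9 drops to a single bond.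

Now the group, which sits directly on an atom whose bonds change. On the left, C9 is an alkene carbon; on the right, it is the ring carbon bonded to O2 and C8. In the cyclopropyl member, a carbon of the three-membered ring is the atom attached to C9. In the 4-bromophenyl member, a carbon of the six-membered ring is attached to C9, and the bromine stands further off, on the para carbon of that ring.

What is compared throughout is the electronic reaction energy in the gas phase; a difference of 1.0 kcal/mol or less is too close to call; above that, the lower reaction energy is the more negative or less positive one; reactants and products keep the structures optimised at B3LYP-D3(BJ)/def2-SVP, at whichever level their energy is computed; right-hand side less left-hand side, taken between the separate, relaxed molecules of the two sides: that is either member's reaction energy.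

The reaction energies at B3LYP-D3(BJ)/def2-SVP are -45.9 kcal/mol (the cyclopropyl member) and -43.5 kcal/mol (the 4-bromophenyl member): the cyclopropyl member is lower in reaction energy by 2.4 kcal/mol.

At ωB97M-V/def2-TZVP the reaction energy of the cyclopropyl member is -37.3 kcal/mol and that of the 4-bromophenyl member -35.8 kcal/mol; the two differ by 1.5 kcal/mol, with the cyclopropyl member the lower.

Run the 4-bromophenyl member's reaction forwards and the cyclopropyl member's backwards, on paper: the energy of that exchange is the 4-bromophenyl member's reaction energy less the cyclopropyl member's.

The shifts from B3LYP-D3(BJ)/def2-SVP to ωB97M-V/def2-TZVP are +8.6 kcal/mol (the cyclopropyl member) and +7.7 kcal/mol (the 4-bromophenyl member): the difference goes from +2.4 kcal/mol to +1.5 kcal/mol, a change of 0.9 kcal/mol.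

For this class the count runs over 480 pairs, which draw on 376 reactions: the median sizes are 8.2 kcal/mol for the shift of a reaction energy and 0.8 kcal/mol for the change of a difference; in eight pairs out of ten the change stays at 1.7 kcal/mol or less; 374 pairs can be ranked at B3LYP-D3(BJ)/def2-SVP, and at ωB97M-V/def2-TZVP the ranking is unchanged in 318, reversed in 3 and lost, as too close, in 53; this pair is part of that count.

On a further pair from this class, the difference at B3LYP-D3(BJ)/def2-SVP is kept as the estimate at ωB97M-V/def2-TZVP, with 1.7 kcal/mol either way covering eight cases out of ten; the lower member stays the lower in 318 of 374 pairs that can be ranked; for a single reaction energy the median shift is 8.2 kcal/mol, two times the difference's 0.8 kcal/mol or more; what is measured is the change of level, not the error of either level.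

Carried over unchanged, this pair's difference would be off by 0.9 kcal/mol, within the 1.7 kcal/mol allowed; and the cyclopropyl member keeps the lower reaction energy from B3LYP-D3(BJ)/def2-SVP to ωB97M-V/def2-TZVP.

How often such an estimate holds was counted on some computed cases of the class; for further cases it may hold less often.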